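`c1cc([N+:8]([BH3-:1])=[CH2:4])co1`

Three groups sit on N8 in the reactant: a furan ring joined through its beta carbon, the boron B1, and the methylene carbon C4, drawn double-bonded to N8. B1 carries three hydrogens, H1 among them, and a formal negative charge; N8 carries a formal positive charge. The step as drawn is `c1cc([N+:8]([BH3-:1])=[CH2:4])co1>>c1cc([N:8]([BH2:1])[CH3:4])co1`. The step drawn here, read from left to right, is a hydride shift from boron to carbon in the Lewis adduct of a borane and an imine. The step starts from the Lewis adduct of the borane and the imine, and the B-N bond stays; the saddle point and the path are computed here for that adduct alone, in the gas phase. H1 passes from B1 to C4: the B1-H1 bond breaks, H1-C4 forms as a new bond, and C4-N8 drops to a single bond. In the product C4 is a methyl carbon, B1 bears two hydrogens, and N8 and B1 carry no formal charge. The geometries come from B3LYP-D3(BJ)/def2-SVP; the barriers, electronic energies in the gas phase, count from the reactant at its lowest located minimum. At B3LYP-D3(BJ)/def2-SVP this step's barrier is 29.0 kcal/mol, at B3LYP-D3(BJ)/def2-TZVP 28.9 kcal/mol: a move by -0.1 kcal/mol. Among the 108 steps of its class computed alike the median move is +0.3 kcal/mol; between -0.4 kcal/mol and +0.7 kcal/mol lie eight of ten: this step lies inside that span. The class's median move is small, +0.3 kcal/mol, so it is the allowance that counts; the class's median added to the barrier at B3LYP-D3(BJ)/def2-SVP estimates the barrier at B3LYP-D3(BJ)/def2-TZVP for a next step computed alike, 0.7 kcal/mol being the allowance: the sum lay that near in eight of ten or more of the steps counted. This step's own barriers, 29.0 kcal/mol at B3LYP-D3(BJ)/def2-SVP and 28.9 kcal/mol at B3LYP-D3(BJ)/def2-TZVP, differ by 0.1 kcal/mol; once the median is added the distance is 0.4 kcal/mol (the sum: 29.3 kcal/mol): within the allowance; for this one step adding the median widens the miss. The 108 steps counted include this step.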